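On seeing the two molecules, the forecaster thought of a cycloaddition in which both new ring bonds would form in one event. The structures as drawn allow this much to be read off. Partner A is `[CH2:7]=[O+:3][O-:2]`, which bears O2, O3 and C7, and partner B is `CC(=O)/[CH:1]=[CH:5]/Cl`, which bears C1 and C5. In partner A the methylene carbon C7 is doubly bonded to O3, which carries the formal positive charge, and O3 is bonded to the terminal O2, which carries the formal negative charge. In partner B the alkene carbon C1 bears the acetyl group and the alkene carbon C5 bears the chlorine atom. The product `CC(=O)[C@H:1]1[O:2][O:3][CH2:7][C@@H:5]1Cl` is a five-membered ring that holds two adjacent oxygen atoms. To reach it, C7-C5 forms and O2-C1 forms, while C7-O3 drops to a single bond and C5-C1 drops to a single bond.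

The forecaster reasoned that the terminal oxygen would act as the nucleophilic end of partner A and that the methylene carbon would act as its electrophilic end. It reasoned that the acetyl group should pull electron density out of the alkene, so that the chlorine-bearing carbon would be the electrophilic one. The pairing of atoms asked about was thought to be electronically mismatched, and the forecaster expected a barrier raised above what partner A would usually face with an alkene. The forecaster judged that the barrier should all the same stay moderate, since it thought partner A very reactive and expected the ring closure to release much energy. For the geometry, the forecaster expected the carbon-oxygen contact to be the shorter of the two forming bonds, and it expected the carbon-carbon contact to be the longer one. Both distances were expected to remain long against their values in the ring, so that the saddle point should lie near the reactant side.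

The endo saddle point located by the calculation, in which the acetyl carbonyl group is s-cis to the C5-C1 double bond, is taken up bond by bond. Its geometry shows C7-C5 measuring 2.37 Å at the transition state. For this carbon-carbon contact, the forecast of 2.35 Å for C7-C5 was 0.02 Å too short, which counts as a hit. The other new ring bond appears with O2-C1 measuring 2.35 Å. The forecast of 2.05 Å for O2-C1 was 0.30 Å too short. In the finished ring the optimised structure has C7-C5 measuring 1.54 Å at the product end of the path and O2-C1 measuring 1.42 Å.

How far have the bonds come at the saddle point? A convention is needed here: by bond order is meant the Wiberg bond order in the IAO basis, by charge the IAO charge, at B3LYP-D3(BJ)/def2-SVP. By that count, C7-C5 stands at 20% of its change in bond order at the transition state, and O2-C1 stands at 15% of its change in bond order. As to where the saddle point lies along the path, the blind forecast that the transition state would be early holds: this is an early transition state.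

The energies remain, and they are quoted under one convention: unless something else is named, an energy here is an electronic energy at ωB97M-V/def2-TZVP on geometries from B3LYP-D3(BJ)/def2-SVP in the gas phase, and a barrier is counted from the complex of the two partners. The ring closure comes with a -61.3 kcal/mol reaction energy in electronic energy between the minima at the two ends of the path at ωB97M-V/def2-TZVP//B3LYP-D3(BJ)/def2-SVP in the gas phase. The climb to the saddle point is obtained as a 2.7 kcal/mol barrier in electronic energy above the complex of the two partners at ωB97M-V/def2-TZVP//B3LYP-D3(BJ)/def2-SVP in the gas phase. On this height, the blind forecast of 12.0 kcal/mol for the barrier in electronic energy above the complex of the two partners at ωB97M-V/def2-TZVP//B3LYP-D3(BJ)/def2-SVP in the gas phase was 9.3 kcal/mol too high.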